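Methoxy member: `C=C[C:5](C(=O)OC)=[N+:2]=[N-:9].CO[C:3]#[C:4]C>>C=C[C@@:5]1(C(=O)OC)[N:2]=[N:9][C:3](OC)=[C:4]1C`

Hydroxymethyl member: `C=C[C:5](C(=O)OC)=[N+:2]=[N-:9].C[C:4]#[C:3]CO>>C=C[C@@:5]1(C(=O)OC)[N:2]=[N:9][C:3](CO)=[C:4]1C`

One class holds both reactions shown: taken from left to right as drawn, either one is a 1,3-dipolar cycloaddition of a diazo compound to an alkyne.

In the methoxy member and the hydroxymethyl member alike, the left-hand side holds the diazo compound `C=C[C:5](=[N+:2]=[N-:9])C(=O)OC`, whose C5 carries a vinyl group and a methyl ester group as well as N2 and N9, and an alkyne whose C4 carries a methyl group. The right-hand side of each reaction is a single molecule with a five-membered ring of C5, N2, N9, C3 and C4. It has two bonds that the left-hand side lacks: C5-C4 and N9-C3, each a new bond. No bonded pair of atoms comes apart. C5-N2 drops to a single bond, and the triple bond C4-C3 is drawn as a double bond on the right-hand side. The formal charges on N2 and N9 are gone, and C5 is drawn with a defined configuration.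

The one changed group stands on C3, an atom whose bonds change. In the methoxy member it is a methoxy group, with its oxygen bonded directly to C3. In the hydroxymethyl member it is a hydroxymethyl group, with its carbon bonded to C3 and its oxygen on that carbon. On the left-hand side C3 is an alkyne carbon; on the right-hand side it is a ring carbon bonded to N9 and C4, and the group is still on it.

Two reaction energies within 1.0 kcal/mol of each other are too close to call; otherwise the more negative one is named as the lower; neither the kind of energy nor the medium changes: each number is an electronic reaction energy in the gas phase; the same structures, those optimised at B3LYP-D3(BJ)/def2-SVP, are used at both levels; a reaction energy is, for both members, the difference between the separate, relaxed molecules of the two sides, left-hand side subtracted from right-hand side.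

Taken at B3LYP-D3(BJ)/def2-SVP, the reaction energy is -48.7 kcal/mol in the methoxy member's case and -40.5 kcal/mol in the hydroxymethyl member's: the methoxy member is lower in reaction energy by 8.2 kcal/mol.

For the reaction energy at ωB97M-V/def2-TZVP the calculation returns -52.8 kcal/mol for the methoxy member and -44.2 kcal/mol for the hydroxymethyl member, so that the methoxy member lies 8.6 kcal/mol lower.

The difference, the hydroxymethyl member's reaction energy less the methoxy member's, is itself a reaction energy: that of a formal exchange, the hydroxymethyl member's reaction run forwards and the methoxy member's run backwards.

From B3LYP-D3(BJ)/def2-SVP to ωB97M-V/def2-TZVP, -4.1 kcal/mol is the shift of the methoxy member's reaction energy and -3.7 kcal/mol that of the hydroxymethyl member's; that takes the difference from +8.2 kcal/mol to +8.6 kcal/mol: a change of 0.4 kcal/mol.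

The count for this class covers 566 pairs built from 491 reactions: this change of level shifts a reaction energy by 2.5 kcal/mol and the difference within a pair by 0.5 kcal/mol, median sizes; in eight pairs out of ten the difference changes by at most 1.4 kcal/mol; a lower member can be named at B3LYP-D3(BJ)/def2-SVP in 448 pairs: at ωB97M-V/def2-TZVP the same member is lower in 405, the other in 11, and the call is too close in 32; this pair is one of the pairs counted for the class.

Looking ahead to the next pair of this class, no correction is applied: the difference at B3LYP-D3(BJ)/def2-SVP is taken over at ωB97M-V/def2-TZVP, and eight times out of ten that misses by 1.4 kcal/mol or less; the lower member stays the lower in 405 of 448 pairs that can be ranked; for a single reaction energy the median shift is 2.5 kcal/mol: at least twice a difference's 0.5 kcal/mol; the counts compare one setting with the other and give no verdict on either level.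

For this pair the rule is off by 0.4 kcal/mol, a miss within the 1.4 kcal/mol that covers eight pairs in ten; at B3LYP-D3(BJ)/def2-SVP as at ωB97M-V/def2-TZVP, the lower reaction energy belongs to the methoxy member.

How often such an estimate holds was counted on some computed cases of the class; for further cases it may hold less often.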